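Student: How much does the barrier of a step like this one depend on the kind of calculation, and what do I allow for on a next step of its class?

Tutor: Start with the step as drawn, `C[Si:2](C)(C)[C@@H:4]1[CH:9]=[CH:1][CH:6]=[C:3]1Cl>>C[Si:2](C)(C)[C@:3]1(Cl)[CH:4]=[CH:9][CH:1]=[CH:6]1`. In the reactant a trimethylsilyl group sits on C4, joined through Si2, and a chlorine sits on C3, the ring neighbour of C4. As drawn, from left to right, this step is a [1,5]-sigmatropic shift of a silyl group around a cyclopentadiene ring.

Let us read the reactant slowly. Its ring has five carbon atoms: C4, C9, C1, C6 and C3. C4 is the one saturated ring atom. It bears Si2 and a hydrogen, and its ring neighbours are C3 and C9. C3 bears the chlorine and carries no hydrogen, while C9, C1 and C6 each bear one hydrogen. The two ring double bonds as drawn are C1-C9 and C3-C6, and C6 is the atom that links C3 to the far side of the ring.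

Now take the changes one at a time. Si2-C4 breaks and Si2-C3 forms: one bond to silicon is lost and one is made, on neighbouring ring carbons. The three methyl groups stay on silicon throughout. Around the ring, C1-C9 drops to a single bond, and C3-C6 drops to a single bond. C4-C9 rises to a double bond, and C1-C6 rises to a double bond.

What is new in the product, `C[Si:2](C)(C)[C:3]1(Cl)[CH:4]=[CH:9][CH:1]=[CH:6]1`, is its saturated ring atom: C3 now bears both Si2 and the chlorine, and C4 bears its hydrogen alone.

The geometries come from B3LYP-D3(BJ)/def2-SVP; the barriers, electronic energies in the gas phase, count from the reactant at its lowest located minimum. At B3LYP/def2-SVP this step's barrier is 19.9 kcal/mol, at B3LYP-D3(BJ)/def2-SVP 19.0 kcal/mol: a move by -0.9 kcal/mol. In its class, 212 steps computed alike, the same change comes to -0.4 kcal/mol in the median and to between -1.1 kcal/mol and +0.4 kcal/mol in eight of ten: this step lies inside that span. A small median move, -0.4 kcal/mol: on a next step of this class computed alike allow for 0.8 kcal/mol around the barrier at B3LYP/def2-SVP with the median added: so near the sum came to the barrier at B3LYP-D3(BJ)/def2-SVP in eight of ten or more of these steps. For this step the sum is 19.5 kcal/mol and the barrier at B3LYP-D3(BJ)/def2-SVP 19.0 kcal/mol: 0.5 kcal/mol apart, within the allowance.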